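`COc1cc[c:1](=[O:2])[nH:9]c1.[OH2:4]`

Notes for later, so that I can rebuild this step from the drawing alone. Bonds to make and break: H9-O4 forms, O2-H4 forms, H9-N9 breaks, O4-H4 breaks.

The step as drawn: `COc1cc[c:1](=[O:2])[nH:9]c1.[OH2:4]>>COc1cc[c:1]([OH:2])[n:9]c1.[OH2:4]`. The step drawn here, read from left to right, is a tautomerisation by a 1,3-proton shift over one relay molecule.

Left side. The ring has six atoms, one of them the nitrogen N9, which carries H9. C1 is a ring neighbour of N9 and carries O2 as a carbonyl oxygen, so N9 and O2 are both joined to C1 and stand one atom apart. A methoxy group stands on the ring carbon two bonds from N9, and its bonds are drawn alike on both sides. The partner is one water molecule: O4 is its oxygen, and H4 is one of its hydrogens.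

Right side. N9 carries no hydrogen, O2 carries the former H4, and C1-O2 drops to a single bond. O4 now carries the former H9 in place of H4. So the hydrogen that arrives on O2 is a different atom from the one that leaves N9: H9 goes from N9 to O4, and H4 goes from O4 to O2. The relay comes out as water again, with one hydrogen swapped.

Several things to pin down along the path, each as it comes. Conventions for everything below: read every energy as electronic energy at B3LYP-D3(BJ)/ma-def2-SVP (with p functions on hydrogen) in a conductor-like polarizable continuum model of water unless the sentence names something else, and every barrier as measured from the complex of the two partners; the geometries were optimised in that medium too. Also, charges are IAO charges and bond orders are Wiberg bond orders in the IAO basis.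

Start the walk with H9 and H4, between N9, O4 and O2. The point at 6% of the stretch of the path in which the bonds change has an electronic energy at B3LYP-D3(BJ)/ma-def2-SVP (with p functions on hydrogen) in a conductor-like polarizable continuum model of water of 1.8 kcal/mol above the complex of the two partners, with 1.73 Å for H9-O4 (bond order 0.10), 1.65 Å for O2-H4 (0.15), 1.03 Å for H9-N9 (0.78), 1.00 Å for O4-H4 (0.72).

Where does the transition state lie? The transition state lies at 54% of the stretch of the path in which the bonds change.

How high is it? The calculation gives a 14.8 kcal/mol barrier at B3LYP-D3(BJ)/ma-def2-SVP (with p functions on hydrogen) in a conductor-like polarizable continuum model of water, in electronic energy, above the complex of the two partners. Next to that stands a 16.0 kcal/mol barrier at ωB97M-V/def2-TZVP//B3LYP-D3(BJ)/ma-def2-SVP (with p functions on hydrogen) in a conductor-like polarizable continuum model of water, in electronic energy, above the complex of the two partners.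

How far have the changing bonds got at that saddle point? At the transition state the four forming and breaking bonds stand, on average, at 55% of their change in bond order; under 40% counts as early and over 60% as late, so it is central; the per cent of the stretch measures something else, the place on the way.

Of the two new bonds, H9-O4 and O2-H4, which has come further there? O2-H4 is further along than H9-O4 at the transition state.

Do the bonds change together or one after the other? Along the path O2-H4 and O4-H4 change together. For the bonds to H9, H9-O4 has made half of its change by 57% of the stretch of the path in which the bonds change, and H9-N9 has made half of its change by 58% of that stretch. The path has a single stage.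

Now look at H9-N9 and O4-H4, the two bonds that break. The point at 95% of the stretch of the path in which the bonds change has an electronic energy at B3LYP-D3(BJ)/ma-def2-SVP (with p functions on hydrogen) in a conductor-like polarizable continuum model of water of 5.4 kcal/mol above the complex of the two partners, with 1.00 Å for H9-O4 (bond order 0.70), 1.00 Å for O2-H4 (0.71), 1.67 Å for H9-N9 (0.18), 1.68 Å for O4-H4 (0.14). For the step as a whole, the calculation finds a reaction energy of 4.4 kcal/mol at B3LYP-D3(BJ)/ma-def2-SVP (with p functions on hydrogen) in a conductor-like polarizable continuum model of water, in electronic energy, between the minima at the two ends of the path.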